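What would come to mind first on seeing `C[Si](C)(C)[C@@H:1]([CH:5]=[CH2:6])[CH2:2][C:3](F)=[CH2:8]>>C[Si](C)(C)/[CH:1]=[CH:5]\[CH2:6][CH2:8][C:3](F)=[CH2:2]`? The forecaster pictured one cyclic movement of electrons through six atoms, and it reasoned that both double bonds would migrate by one position. The step drawn here, read from left to right, is a Cope rearrangement.

Read the drawing before going on. C1 carries the trimethylsilyl group and is joined to C5, which holds a double bond to C6. C1 is also joined to C2, and C2 is joined to C3, which bears the fluorine and a double bond to C8. C1-C2 breaks and C6-C8 forms. On the right of the arrow, C1-C5 has risen to a double bond, C2-C3 has risen to a double bond, C6-C5 has dropped to a single bond and C3-C8 has dropped to a single bond. The product keeps the trimethylsilyl group on C1 and the fluorine on C3.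

What has to be known before a height can be guessed? The shape of the path, for one: this one is a boat, with the six atoms of the ring lying roughly as in the boat form of cyclohexane. The forecaster reasoned that the two allylic halves would lie eclipsed, and it expected that arrangement to cost more than a chair. The forecaster reasoned that silicon on C1 would ease radical-like character there and pull the breaking bond further apart. The forecaster expected the fluorine on C3 to leave the forming bond slightly longer. The forecaster judged that these two substituents would shift the barrier only modestly. The forecaster pictured a fairly symmetric transition state, with C6-C8 somewhat longer than C1-C2. The forecaster expected a central position because it assumed a mildly exothermic reaction and two partial bonds about equally advanced.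

Now, how many stages must be reckoned with? The path has a single stage, and the saddle point has a single imaginary frequency of 473i cm-1. Which motions make up that mode? C6-C8 makes up 53% of the stretching of the two forming and breaking bonds in the imaginary mode, and C1-C2 makes up 47% of the stretching of the two forming and breaking bonds in the imaginary mode.

How long is the forming bond at that point? The optimised structures have C6-C8 at 1.55 Å at the product end of the path and C6-C8 at 2.18 Å at the transition state. The forecast of 2.25 Å for C6-C8 came out 0.07 Å too long, which counts as a hit. The breaking bond needs the same check. The optimised geometries run from C1-C2 at 1.54 Å at the reactant end of the path to C1-C2 at 2.20 Å at the transition state. On this distance, the forecast of 2.10 Å for C1-C2 came out 0.10 Å too short, which counts as a hit. C6-C8 at the transition state, 2.18 Å, and C1-C2, 2.20 Å, are about the same.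

What does the bonding say beyond the distances? By bond order is meant the Wiberg bond order in the IAO basis, by charge the IAO charge, at B3LYP-D3(BJ)/def2-SVP. The two bonds in question carry a bond order of 0.42 for C6-C8 at the transition state and a bond order of 0.41 for C1-C2. Around the ring stand a bond order of 1.44 for C5-C1 and a bond order of 1.43 for C2-C3. Beside them stand a bond order of 1.47 for C6-C5 and a bond order of 1.42 for C3-C8.

What of the charges on the atoms at these bonds? One end of the new bond shows -0.32 e on C6 at the reactant end of the path and -0.26 e on C6 at the transition state. Its other end shows -0.37 e on C8 at the reactant end of the path and -0.31 e on C8 at the transition state. One end of the breaking bond shows -0.37 e on C1 at the reactant end of the path and -0.40 e on C1 at the transition state. Its other end shows -0.25 e on C2 at the reactant end of the path and -0.30 e on C2 at the transition state.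

How far has each bond come? C6-C8 has made 43% of its change in bond order, and C1-C2 has made 59% of its change in bond order. On average the two forming and breaking bonds stand at 51% of their change in bond order. The blind forecast that the transition state would be central holds: the transition state is central.

That leaves the height of the climb, and a height needs a convention. Here the level is ωB97M-V/def2-TZVP//B3LYP-D3(BJ)/def2-SVP in the gas phase, energies are told in electronic energy and a barrier is measured from the minimum at the reactant end of the path, save where something else is named. Does a continuum around the molecule matter? Going from the gas phase to a conductor-like polarizable continuum model of acetonitrile at B3LYP-D3(BJ)/def2-SVP, in electronic energy, moves the barrier, counted from the reactant at its lowest located minimum, by 0.8 kcal/mol: the two values count as about the same. Going from the gas phase to a conductor-like polarizable continuum model of toluene at B3LYP-D3(BJ)/def2-SVP, in electronic energy, moves the barrier, counted from the reactant at its lowest located minimum, by 0.4 kcal/mol: the two values count as about the same. How do the two ends of the path compare? The calculation has a reaction energy that comes to 0.8 kcal/mol between the minima at the two ends of the path, in electronic energy at ωB97M-V/def2-TZVP//B3LYP-D3(BJ)/def2-SVP in the gas phase. And the barrier itself? One set of structures, the saddle point and the minima on both sides as optimised at B3LYP-D3(BJ)/def2-SVP, gives a barrier in electronic energy above the minimum at the reactant end of the path in the gas phase of 37.9 kcal/mol at B3LYP-D3(BJ)/def2-SVP, 40.5 kcal/mol at B3LYP/6-31G(d), 42.3 kcal/mol at M06-2X/6-311+G(d,p), 39.5 kcal/mol at PBE0-D3(BJ)/def2-TZVP and 44.2 kcal/mol at ωB97M-V/def2-TZVP. The blind forecast of 38.0 kcal/mol for the barrier in electronic energy above the minimum at the reactant end of the path at ωB97M-V/def2-TZVP//B3LYP-D3(BJ)/def2-SVP in the gas phase came out 6.2 kcal/mol too low.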